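`O=[S:8]1(=O)[CH2:1][C:5](OC(F)(F)F)=[C:3](C(F)(F)F)[CH2:7]1>>O=[S:8]=O.FC(F)(F)O[C:5](=[CH2:1])[C:3](C(F)(F)F)=[CH2:7]`

`O=[S:8]1(=O)[CH2:1][C:5](Br)=[C:3](C(F)(F)F)[CH2:7]1>>O=[S:8]=O.FC(F)(F)[C:3]([C:5](Br)=[CH2:1])=[CH2:7]`

The pair shown is made of two reactions of a single class: from left to right as drawn, a cheletropic loss of sulfur dioxide from a 3-sulfolene to a diene each time.

Both reactions have one molecule on the left-hand side and two on the right-hand side. In each, the left-hand side is a five-membered ring of S8, C1, C5, C3 and C7, with two oxygen atoms on S8, a double bond between C5 and C3, and a trifluoromethyl group on C3. C1 and C7 are the methylene carbons that link S8 to that double bond. The right-hand side holds sulfur dioxide, made up of S8 and its two oxygen atoms, and an open-chain diene made up of the four ring carbons. The two bonds C1-S8 and C7-S8 are gone on the right-hand side, and the ring is gone with them. C1-C5 rises to a double bond, C3-C7 rises to a double bond, and C5-C3 drops to a single bond. The diene chain runs C1, C5, C3, C7, with C1 and C7 as its methylene ends.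

The one group that is changed stands on C5. In the trifluoromethoxy member, C5 carries a trifluoromethoxy group, bound through its oxygen atom; in the bromo member, C5 carries a bromine atom. On the left-hand side, this group sits on a ring carbon whose own bonds change, next to C1, the carbon whose bond to S8 breaks. On the right-hand side, it sits on the same atom, now an inner carbon of the diene, joined by a double bond to C1 and by a single bond to C3.

For both members the reaction energy is taken between the separate, relaxed molecules of the two sides, right-hand side less left-hand side; the four numbers rest on the structures optimised at B3LYP-D3(BJ)/def2-SVP, on which the harmonic frequencies are computed at the same level; lower means further towards the negative; at 1.0 kcal/mol or less apart, two reaction energies are too close to call; only the kind of energy changes; level and medium stay B3LYP-D3(BJ)/def2-SVP and the gas phase; free energy is meant at 298.15 K, with each molecule as an ideal gas at 1 atm; two product molecules have more free motion than the one reactant had, and only the free energy counts that gain of entropy.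

Taken in electronic energy, the reaction energy is 3.1 kcal/mol in the trifluoromethoxy member's case and 4.4 kcal/mol in the bromo member's, so that the trifluoromethoxy member lies 1.3 kcal/mol lower.

In free energy, -12.5 kcal/mol is computed as the reaction energy of the trifluoromethoxy member, -11.4 kcal/mol as that of the bromo member; the two differ by 1.1 kcal/mol, with the trifluoromethoxy member the lower.

Run the bromo member's reaction forwards and the trifluoromethoxy member's backwards, on paper: the energy of that exchange is the bromo member's reaction energy less the trifluoromethoxy member's.

Between electronic energy and free energy the shifts in reaction energy are -15.6 kcal/mol for the trifluoromethoxy member, -15.8 kcal/mol for the bromo member; the difference between the two changes by 0.2 kcal/mol, from +1.3 kcal/mol to +1.1 kcal/mol.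

The count for this class covers 365 pairs built from 285 reactions: 0.4 kcal/mol is the median size of a difference's change, 16.4 kcal/mol that of a reaction energy's shift; in eight pairs out of ten the change is 0.8 kcal/mol or less; 269 pairs can be ranked in electronic energy, and in free energy the ranking is unchanged in 248, reversed in none and lost, as too close, in 21; that count includes this pair.

If a further pair from the class is to be judged, estimate the difference in free energy by the one in electronic energy; eight times out of ten the two lie within 0.8 kcal/mol; the ranking is kept in 248 of 269 ranked pairs; the 0.4 kcal/mol of a difference compares with 16.4 kcal/mol for a reaction energy on its own: at least double; what is measured is the change of the kind of energy, not the error of the harmonic treatment.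

This pair's own difference changes by 0.2 kcal/mol between the two settings, within the rule's 0.8 kcal/mol; the ranking is the same both times: the trifluoromethoxy member lies lower in electronic energy and in free energy.

How often such an estimate holds was counted on some computed cases of the class; for further cases it may hold less often.

With the geometries unchanged, a better level, ωB97M-V/def2-TZVP, gives electronic reaction energies of +12.8 kcal/mol for the trifluoromethoxy member and +13.7 kcal/mol for the bromo member.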